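At the reacting atoms of `O=c1o[cH:1][cH:5][cH:3][cH:8]1.CC(C)/[CH:7]=[CH:4]/C>>CC(C)[C@@H:7]1[C@H:8]2C(=O)O[C@H:1]([CH:5]=[CH:3]2)[C@H:4]1C`, the drawing shows an isopropyl group on C7 and a methyl group on C4, the two ends of the alkene double bond, while C8 carries the carbonyl carbon of the ring and C1 carries the ring oxygen. As drawn, from left to right, this step is a Diels-Alder reaction of a 2-pyrone with an alkene. The pyrone `O=c1o[cH:1][cH:5][cH:3][cH:8]1` is a six-membered ring of five carbon atoms and one oxygen atom, and its carbonyl carbon stands between that oxygen and a ring carbon. The remaining ring carbons run in the sequence C1, C5, C3, C8, with double bonds at C5-C1 and C8-C3, and each of the four bears one hydrogen. The alkene `CC(C)/[CH:7]=[CH:4]/C` is open-chain, with one hydrogen on each of C7 and C4. The right side is a single molecule, `CC(C)[C@@H:7]1[C@H:8]2C(=O)O[C@H:1]([CH:5]=[CH:3]2)[C@H:4]1C`. Two bonds form, C8-C7 and C1-C4. C7-C4, C5-C1 and C8-C3 each drop to a single bond, and C3-C5 rises to a double bond. C1 and C8 are now bridgeheads joined by three bridges: the ester unit of carbonyl carbon and ring oxygen, the pair C5 and C3, and the pair C4 and C7. The product is drawn with defined stereocentres at C1, C4, C7 and C8. Both levels are run on one set of geometries, from B3LYP-D3(BJ)/def2-SVP; reaction energies are differences between the separate, relaxed molecules of the two sides; all energies are electronic energies in the gas phase. This step's reaction energy reads -25.2 kcal/mol at B3LYP-D3(BJ)/def2-SVP and -18.4 kcal/mol at B3LYP-D3(BJ)/def2-TZVP; the shift is +6.8 kcal/mol. Within the class, over 317 counted steps, the same change of level shifts the reaction energy by +7.0 kcal/mol in the median, by +6.2 kcal/mol to +8.4 kcal/mol in eight of ten; this step is among those counted and lies inside that span. For a further step in this class, the estimate of the reaction energy at B3LYP-D3(BJ)/def2-TZVP is the value at B3LYP-D3(BJ)/def2-SVP plus 7.0 kcal/mol, give or take 1.4 kcal/mol, that span's farthest reach from its median; that margin is on the change of level alone. Applied to this step, the rule turns -25.2 kcal/mol into -18.2 kcal/mol (plus 7.0 kcal/mol); at B3LYP-D3(BJ)/def2-TZVP the calculation gives -18.4 kcal/mol, a gap of 0.2 kcal/mol, inside the margin. B3LYP-D3(BJ)/def2-TZVP puts this step's reaction energy too high: on the same geometries ωB97M-V/def2-TZVP gives -30.5 kcal/mol.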